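`N#C[C:2]1=[C:11](C#N)[C@@H:4]2[CH2:8][CH2:9][C@H:10]1[CH:1]=[C:6]2C1CC1`

Two cyano groups sit on the double bond C11-C2, one on each carbon, and a cyclopropyl group sits on C6, which is doubly bonded to C1 and singly bonded to the bridgehead carbon C4. The reaction as drawn is `N#C[C:2]1=[C:11](C#N)[C@@H:4]2[CH2:8][CH2:9][C@H:10]1[CH:1]=[C:6]2C1CC1>>N#C[c:2]1[c:11](C#N)[cH:4][c:6](C2CC2)[cH:1][cH:10]1.[CH2:8]=[CH2:9]`. As drawn, from left to right, this step is a retro-Diels-Alder loss of an alkene from a bicyclooctadiene to an arene. The reactant has two bridgehead carbons, C4 and C10, each bearing one hydrogen and linked by three two-carbon bridges. One bridge is C11-C2, with C11 bonded to C4 and C2 bonded to C10. The second is C6-C1, also drawn as a double bond, with C6 bonded to C4 and C1, which bears a hydrogen, bonded to C10. The third is saturated: two methylene groups, C8 and C9, with C8 bonded to C4 and C9 bonded to C10. Any two of these bridges make up a six-membered ring with the bridgehead carbons. The saturated bridge is the one lost: C4-C8 and C10-C9 break, C9-C8 rises to a double bond, and the two methylene groups are released as ethene. The step forms no bond between atoms that were unbonded in the reactant. In the ring that remains, C4-C11, C4-C6, C2-C10 and C10-C1, all drawn as single bonds in the reactant, gain double-bond character, and the two drawn double bonds, C11-C2 and C1-C6, become bonds of the arene. The product is a benzene ring with cyano groups on the neighbouring carbons C2 and C11 and the cyclopropyl group on C6. No bond of the cyano groups or of the cyclopropyl ring is among those that change. B3LYP-D3(BJ)/def2-SVP, gas phase, for energies, geometries and harmonic frequencies alike; in this class one molecule passes through the saddle point, and both barriers count from the reactant at its lowest located minimum. Zero-point energy is what a molecule's vibrations keep at absolute zero; a barrier takes in its change from starting point to saddle point. The barrier goes from 31.7 kcal/mol in electronic energy to 28.8 kcal/mol with zero-point energy: by -2.9 kcal/mol. In the 113 reactions counted for this class the median correction is -2.7 kcal/mol, four in five from -3.0 kcal/mol to -2.5 kcal/mol. Taking 2.7 kcal/mol off the electronic barrier of each of these reactions gave the one with zero-point energy to within 0.3 kcal/mol in at least four cases in five: the margin to keep. 31.7 kcal/mol less 2.7 kcal/mol leaves 29.0 kcal/mol; computed: 28.8 kcal/mol; the gap, 0.2 kcal/mol, lies inside the margin.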